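`CO[C@H]1[C@H](C=O)[C@H:1]2[C:3](=O)[O:6][C@@H:4]1[CH:7]=[CH:8]2`

How much does the barrier of this step differ from one level of theory to another?

Two bonds have to break, C1-C3 and C4-O6, in `CO[C@H]1[C@H](C=O)[C@H:1]2[C:3](=O)[O:6][C@@H:4]1[CH:7]=[CH:8]2>>O=[C:3]=[O:6].CO[C@H]1[C@H](C=O)[CH:1]=[CH:8][CH:7]=[CH:4]1`. The drawing shows no bond forming between atoms that were apart. In the reactant, C3 and O6 make up the ester bridge that joins C1 to C4 across a six-membered carbon ring, and C7-C8 is that ring's double bond. Now read the right-hand side with the same labels. C1-C8 rises to a double bond, C7-C4 rises to a double bond, and C8-C7 drops to a single bond. In the departing fragment, O6-C3 rises to a double bond. What remains of the ring is `CO[C@@H]1C=CC=C[C@H]1C=O`, and the bridge leaves as `O=C=O`.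

The step drawn here, read from left to right, is a retro-Diels-Alder loss of carbon dioxide from the bicyclic adduct of a 2-pyrone and an alkene.

The saddle point and the minima on both sides were optimised at B3LYP-D3(BJ)/def2-SVP, and every other level here is a single point on those geometries. So two questions stand open. How high is the barrier at the level of the geometries? And what does each of the other levels give for the barrier and for the reaction energy?

The setting, unless another is named: electronic energy, B3LYP-D3(BJ)/def2-SVP, the gas phase; a barrier is measured from the reactant at its lowest located minimum.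

The calculation at the level of the geometries has a barrier of 32.7 kcal/mol at B3LYP-D3(BJ)/def2-SVP in the gas phase, in electronic energy, above the reactant at its lowest located minimum. For the step as a whole, it has a -2.9 kcal/mol reaction energy at B3LYP-D3(BJ)/def2-SVP in the gas phase, in electronic energy, between the separate, relaxed molecules of the two sides.

The single points start at M06-2X/6-311+G(d,p), which gives a barrier of 40.3 kcal/mol at M06-2X/6-311+G(d,p)//B3LYP-D3(BJ)/def2-SVP in the gas phase, in electronic energy, above the reactant at its lowest located minimum. The two sides of the step stand at a -1.9 kcal/mol reaction energy at M06-2X/6-311+G(d,p)//B3LYP-D3(BJ)/def2-SVP in the gas phase, in electronic energy, between the separate, relaxed molecules of the two sides. In electronic energy in the gas phase, the change from B3LYP-D3(BJ)/def2-SVP to M06-2X/6-311+G(d,p)//B3LYP-D3(BJ)/def2-SVP raises the barrier, counted from the reactant at its lowest located minimum, by 7.6 kcal/mol.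

Take PBE0-D3(BJ)/def2-TZVP next, with a barrier of 37.0 kcal/mol at PBE0-D3(BJ)/def2-TZVP//B3LYP-D3(BJ)/def2-SVP in the gas phase, in electronic energy, above the reactant at its lowest located minimum. Its figure for the whole step is a 0.2 kcal/mol reaction energy at PBE0-D3(BJ)/def2-TZVP//B3LYP-D3(BJ)/def2-SVP in the gas phase, in electronic energy, between the separate, relaxed molecules of the two sides. In electronic energy in the gas phase, the change from B3LYP-D3(BJ)/def2-SVP to PBE0-D3(BJ)/def2-TZVP//B3LYP-D3(BJ)/def2-SVP raises the barrier, counted from the reactant at its lowest located minimum, by 4.3 kcal/mol.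

Then comes ωB97M-V/def2-TZVP, where the saddle point stands at a barrier of 40.5 kcal/mol at ωB97M-V/def2-TZVP//B3LYP-D3(BJ)/def2-SVP in the gas phase, in electronic energy, above the reactant at its lowest located minimum. Across the step there is a -1.3 kcal/mol reaction energy at ωB97M-V/def2-TZVP//B3LYP-D3(BJ)/def2-SVP in the gas phase, in electronic energy, between the separate, relaxed molecules of the two sides. In electronic energy in the gas phase, the change from B3LYP-D3(BJ)/def2-SVP to ωB97M-V/def2-TZVP//B3LYP-D3(BJ)/def2-SVP raises the barrier, counted from the reactant at its lowest located minimum, by 7.8 kcal/mol.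

The last pair of levels opens with a barrier of 40.3 kcal/mol at ωB97X-D/def2-SVP//B3LYP-D3(BJ)/def2-SVP in the gas phase, in electronic energy, above the reactant at its lowest located minimum. For the whole step, this level has a 0.2 kcal/mol reaction energy at ωB97X-D/def2-SVP//B3LYP-D3(BJ)/def2-SVP in the gas phase, in electronic energy, between the separate, relaxed molecules of the two sides. In electronic energy in the gas phase, the change from B3LYP-D3(BJ)/def2-SVP to ωB97X-D/def2-SVP//B3LYP-D3(BJ)/def2-SVP raises the barrier, counted from the reactant at its lowest located minimum, by 7.6 kcal/mol.

The triple-zeta basis set comes with a barrier of 38.7 kcal/mol at ωB97X-D/def2-TZVP//B3LYP-D3(BJ)/def2-SVP in the gas phase, in electronic energy, above the reactant at its lowest located minimum. Its value for the whole step is a -5.3 kcal/mol reaction energy at ωB97X-D/def2-TZVP//B3LYP-D3(BJ)/def2-SVP in the gas phase, in electronic energy, between the separate, relaxed molecules of the two sides. In electronic energy in the gas phase, the change from B3LYP-D3(BJ)/def2-SVP to ωB97X-D/def2-TZVP//B3LYP-D3(BJ)/def2-SVP raises the barrier, counted from the reactant at its lowest located minimum, by 6.0 kcal/mol.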